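`O=c1o[cH:7][cH:8][cH:5][c:1]1C(F)(F)F.FC(F)(F)[C:6]#[CH:2]>>O=C1O[C@@H:7]2[CH:8]=[CH:5][C@@:1]1(C(F)(F)F)[C:6](C(F)(F)F)=[CH:2]2`

`O=c1o[cH:7][cH:8][cH:5][c:1]1C(F)(F)F.c1ccc([C:6]#[CH:2])nc1>>O=C1O[C@@H:7]2[CH:8]=[CH:5][C@@:1]1(C(F)(F)F)[C:6](c1ccccn1)=[CH:2]2`

Taken from left to right as drawn, the one reaction is a Diels-Alder reaction of a 2-pyrone with an alkyne and so is the other.

One group separates the trifluoromethyl member from the 2-pyridyl member: the group on C6, a trifluoromethyl group in the one and a 2-pyridyl group, attached through the ring carbon beside the ring nitrogen, in the other. On the left-hand side of each reaction stand two molecules. One is the same pyrone in both, its ring running from the carbonyl carbon through the ring oxygen to C7, C8, C5 and C1, with a trifluoromethyl group on C1. The other is a terminal alkyne, C6 triple-bonded to C2, with hydrogen on C2 and the varied group on C6. On the right-hand side of each reaction stands one molecule, a bridged bicyclic lactone. It has two bonds that the left-hand side has not: C1-C6 and C7-C2. No bond between two atoms is gone. C1-C5 drops to a single bond, and so does C8-C7. C5-C8 rises to a double bond. C6-C2 drops from a triple to a double bond. On both sides the varied group stands directly on an atom whose bonds change. On the left-hand side, C6 is an alkyne carbon bonded to C2 and the group; on the right-hand side, C6 is an alkene carbon bonded to C1, C2 and the group.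

For both members the reaction energy is taken between the separate, relaxed molecules of the two sides, right-hand side less left-hand side; reaction energies are ranked with their signs, the more negative being the lower, and not ranked at 1.0 kcal/mol or less apart; only the kind of energy changes; level and medium stay B3LYP-D3(BJ)/def2-SVP and the gas phase; structures are not part of the comparison: reactants and products are those of B3LYP-D3(BJ)/def2-SVP, and so are the harmonic frequencies; the conditions behind a free energy are an ideal gas at 1 atm for each molecule, and 298.15 K; where two molecules become one, the free motion of two is traded for vibration in one, and the entropy so lost puts the reaction energy in free energy above the electronic one.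

The trifluoromethyl member has a reaction energy of -39.7 kcal/mol in electronic energy, the 2-pyridyl member one of -35.5 kcal/mol; the difference comes to 4.2 kcal/mol, and the lower value belongs to the trifluoromethyl member.

In free energy the trifluoromethyl member shows a reaction energy of -21.7 kcal/mol, the 2-pyridyl member one of -17.2 kcal/mol; the two differ by 4.5 kcal/mol, with the trifluoromethyl member the lower.

The difference, the 2-pyridyl member's reaction energy less the trifluoromethyl member's, is itself a reaction energy: that of a formal exchange, the 2-pyridyl member's reaction run forwards and the trifluoromethyl member's run backwards.

Between electronic energy and free energy the shifts in reaction energy are +18.0 kcal/mol for the trifluoromethyl member, +18.3 kcal/mol for the 2-pyridyl member: the difference goes from +4.2 kcal/mol to +4.5 kcal/mol, a change of 0.3 kcal/mol.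

For 533 pairs from 315 reactions of the class, one reaction energy shifts by 17.9 kcal/mol and a pair's difference by 0.6 kcal/mol (median sizes); in eight pairs out of ten the difference changes by 1.9 kcal/mol at most; a lower member is named in electronic energy in 414 pairs; in free energy that member stays lower in 359, gives way in 2, and the call is too close in 53; this pair was itself counted.

In the case of one more pair from this class, take the difference as it stands in electronic energy and use that value in free energy: eight pairs out of ten stay within 1.9 kcal/mol; the lower member stays the lower in 359 of 414 pairs that can be ranked; the 0.6 kcal/mol of a difference compares with 17.9 kcal/mol for a reaction energy on its own: at least double; agreement between the two settings is counted; the accuracy of the harmonic treatment is a separate matter.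

Carried over unchanged, this pair's difference would be off by 0.3 kcal/mol, within the 1.9 kcal/mol allowed; in electronic energy as in free energy, the lower reaction energy belongs to the trifluoromethyl member.

How often such an estimate holds was counted on some computed cases of the class; for further cases it may hold less often.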